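I start with the two drawn molecules. The first is `CC[C:1]#[N+:2][O-:3]`. C1 carries an ethyl group and is bonded to N2, which bears the positive formal charge. O3 sits on N2 and bears the negative one. The second is `[CH2:4]=[C:5](Cl)C=O`. C5 carries a chlorine and an aldehyde group. C4 is a plain methylene end.

Now the product, `CC[C:1]1=[N:2][O:3][CH2:4][C@@:5]1(Cl)C=O`. I read the ring atom by atom: C1, N2, O3, C4, C5. So C1-C5 forms and O3-C4 forms. C5 ends up with four different neighbours: C1, C4, the chlorine and the aldehyde carbon. The reacting atoms form a ring of five at the saddle point, and the path is the one with the aldehyde carbonyl group s-trans to the reacting C4-C5 double bond.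

What would one expect for the energies? The forecaster reasoned that two pi bonds are traded for two sigma bonds, so the step should release a good deal of energy. It reasoned that the substituents packed on C5 should push the barrier up. The forecaster thought that the aldehyde group should help the electronic interaction with the dipole, and it reasoned that these effects should roughly cancel.

I need a convention now: energies are given in electronic energy at ωB97M-V/def2-TZVP//B3LYP-D3(BJ)/def2-SVP in the gas phase, unless something else is named, and a barrier is counted from the separated molecules. For this saddle point I find a 9.0 kcal/mol barrier in electronic energy above the separated molecules at ωB97M-V/def2-TZVP//B3LYP-D3(BJ)/def2-SVP in the gas phase. On that height, the blind forecast of 13.0 kcal/mol for the barrier in electronic energy above the separated molecules at ωB97M-V/def2-TZVP//B3LYP-D3(BJ)/def2-SVP in the gas phase was 4.0 kcal/mol too high. The blind forecast of -42.0 kcal/mol for the reaction energy in electronic energy between the separate, relaxed molecules of the two sides at ωB97M-V/def2-TZVP//B3LYP-D3(BJ)/def2-SVP in the gas phase was 3.1 kcal/mol too high.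

Same geometries, other levels come next. Side by side, on the geometries optimised at B3LYP-D3(BJ)/def2-SVP, the saddle point's and those of the minima on both sides, the barrier in electronic energy above the separated molecules in the gas phase comes to 5.1 kcal/mol at B3LYP-D3(BJ)/def2-SVP, 12.2 kcal/mol at B3LYP/6-31G(d), 4.9 kcal/mol at PBE0-D3(BJ)/def2-SVP, 7.1 kcal/mol at PBE0-D3(BJ)/def2-TZVP and 9.0 kcal/mol at ωB97M-V/def2-TZVP. I take the shifts one at a time. Going from B3LYP-D3(BJ)/def2-SVP to B3LYP/6-31G(d)//B3LYP-D3(BJ)/def2-SVP, in electronic energy in the gas phase, raises the barrier, counted from the separated molecules, by 7.0 kcal/mol. Next, going from B3LYP-D3(BJ)/def2-SVP to PBE0-D3(BJ)/def2-SVP//B3LYP-D3(BJ)/def2-SVP, in electronic energy in the gas phase, moves the barrier, counted from the separated molecules, by 0.3 kcal/mol, which counts as about the same. With the other basis, going from B3LYP-D3(BJ)/def2-SVP to PBE0-D3(BJ)/def2-TZVP//B3LYP-D3(BJ)/def2-SVP, in electronic energy in the gas phase, raises the barrier, counted from the separated molecules, by 1.9 kcal/mol.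

The media remain. For acetonitrile, going from the gas phase to a conductor-like polarizable continuum model of acetonitrile at B3LYP-D3(BJ)/def2-SVP, in electronic energy, raises the barrier, counted from the separated molecules, by 1.6 kcal/mol. Its second model: going from the gas phase to the SMD (solvation model based on density) continuum model of acetonitrile at B3LYP-D3(BJ)/def2-SVP, in electronic energy, raises the barrier, counted from the separated molecules, by 1.4 kcal/mol. Toluene now: going from the gas phase to a conductor-like polarizable continuum model of toluene at B3LYP-D3(BJ)/def2-SVP, in electronic energy, moves the barrier, counted from the separated molecules, by 0.8 kcal/mol, which counts as about the same. And finally, going from the gas phase to the SMD (solvation model based on density) continuum model of toluene at B3LYP-D3(BJ)/def2-SVP, in electronic energy, raises the barrier, counted from the separated molecules, by 1.6 kcal/mol.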